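`C[C@@:1]1(C2OCCO2)[CH:8]=[CH:2][C:9]1=O`

Which bonds have to be made and broken at C9-C1, C9-C2, C8-C1 and C2-C8 in `C[C@@:1]1(C2OCCO2)[CH:8]=[CH:2][C:9]1=O>>C/[C:1](C1OCCO1)=[CH:8]/[CH:2]=[C:9]=O`?

As drawn, from left to right, this step is an electrocyclic ring opening of a cyclobutenone to a vinylketene.

What is the molecule on the left? It is a four-membered carbon ring that holds a ketone and one double bond. The ketone carbon is C9, the ring double bond joins C8 and C2, and C1 stands between C8 and C9. C8 and C2 carry one hydrogen each. C1 is a stereocentre, with a methyl group and a dioxolane ring as its two substituents; the dioxolane is attached through the carbon between its two oxygens.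

What is gone on the right? C9-C1 breaks and the four-membered ring opens. C1 and C9 are then the two ends of the chain C1, C8, C2, C9.

What is new on the right? No two atoms that stood apart become bonded. C9-C2 rises to a double bond, C8-C1 rises to a double bond, and C2-C8 drops to a single bond.

What do the reacting atoms carry in the product? C9 has two double bonds, one to C2 and one to its oxygen, and this is the ketene end of the chain. C1 is no longer a stereocentre. It keeps its methyl group and dioxolane ring, and the drawing places the methyl group trans to C2 across the C8-C1 double bond.

By reaction energy is meant the difference between the reactant and the product, each at its lowest located minimum; both levels are run on one set of geometries, from B3LYP-D3(BJ)/def2-SVP; electronic energies in the gas phase are used throughout.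

For this step the calculation gives a reaction energy of -4.7 kcal/mol at B3LYP-D3(BJ)/def2-SVP and of -0.6 kcal/mol at ωB97M-V/def2-TZVP: a shift of +4.1 kcal/mol.

Over 919 counted steps of this class, the same change of level shifts the reaction energy by +2.6 kcal/mol in the median, by +1.2 kcal/mol to +4.1 kcal/mol in eight of ten; among those counted, this step lies at the upper end of that span.

On a further step of the class, add 2.6 kcal/mol to the value at B3LYP-D3(BJ)/def2-SVP, and the result estimates its reaction energy at ωB97M-V/def2-TZVP, with a margin of 1.5 kcal/mol (how far the span above reaches from its median); that margin is on the change of level alone.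

This step by the rule: -4.7 kcal/mol plus 2.6 kcal/mol comes to -2.1 kcal/mol; the calculation at ωB97M-V/def2-TZVP has -0.6 kcal/mol; the difference, 1.5 kcal/mol, is inside the margin.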